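In the nitrone `C[C:3]1=[N+:4]([O-:2])CCC1`, C3 carries a methyl group and a ring methylene, and N4 carries O2 and the other ring methylene at its far side; C3 and N4 are joined by a double bond within a five-membered ring, with a formal positive charge on N4 and a formal negative charge on O2. In the imine `[CH2:9]=[N:8]C(F)(F)F`, a trifluoromethyl group sits on N8, and C9 is a methylene end, doubly bonded to N8. The reaction as drawn is `C[C:3]1=[N+:4]([O-:2])CCC1.FC(F)(F)[N:8]=[CH2:9]>>C[C@@:3]12CCC[N:4]1[O:2][N:8](C(F)(F)F)[CH2:9]2`. The step drawn here, read from left to right, is a 1,3-dipolar cycloaddition of a nitrone to an imine. This way round is one of two ways in which these two partners could add; calculation alone does not settle which way such partners take in an experiment. Two bonds form: C3-C9 joins the carbon of the nitrone to the methylene end of the imine, and O2-N8 joins the oxygen of the nitrone to the nitrogen of the imine. C3-N4 drops to a single bond, and C9-N8 drops to a single bond. The product `C[C@@:3]12CCC[N:4]1[O:2][N:8](C(F)(F)F)[CH2:9]2` carries no formal charge on N4 or O2. In it, C3, C9, N8, O2 and N4 make up a new five-membered ring, which shares C3-N4 with the ring already present in the nitrone. Every barrier is taken from the separated molecules; every barrier here is an electronic energy at B3LYP-D3(BJ)/def2-SVP; nothing was optimised in a solvent model: the gas-phase geometries are kept, and the energy in such a model is computed on them as they are. This step has a barrier of 11.5 kcal/mol in a conductor-like polarizable continuum model of acetonitrile and one of 9.7 kcal/mol in the SMD (solvation model based on density) continuum model of acetonitrile: the change of model shifts the barrier by -1.8 kcal/mol. Across the 65 steps counted in this class, the median of the shifts is -1.1 kcal/mol, and -1.7 kcal/mol to -0.6 kcal/mol is the span of eight in ten; this step does not belong to those counted and lies below that span; most steps with a note of their own were left out of such counts, and so was this one. Turning to a further step of this class, the class's rule gives that step's barrier in the SMD model of acetonitrile as the one in the conductor-like model of acetonitrile less 1.1 kcal/mol, in most cases within 0.6 kcal/mol, the farthest that the span runs from its median; no error of a continuum model is in that margin, only the spread of the shift; at 0.6 kcal/mol the margin is over half of the median's 1.1 kcal/mol: the rule says which way the barrier shifts rather than how far. Carried out on this step, the rule gives 11.5 kcal/mol less 1.1 kcal/mol, that is 10.4 kcal/mol; the calculation in the SMD model of acetonitrile gives 9.7 kcal/mol, and that leaves 0.7 kcal/mol, outside the margin; had nothing been taken off, 1.8 kcal/mol would lie between the two.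

How often such an estimate holds was counted on some computed cases of the class; for further cases it may hold less often.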